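The step `CC/[CH:4]=[CH:2]/C(=[OH+])/[CH:6]=[CH:1]/F>>CC[C@@H:4]1[CH+:2]C(O)=[CH:6][C@H:1]1F` has one bond to make, C4-C1, and none drawn as broken. C4 carries the ethyl group and C1 the fluorine. In the cation on the left these two carbons stand at the two ends of a stretch of five carbons, with the protonated carbonyl carbon in the middle, between C2 and C6. C4-C2 drops to a single bond, C6-C1 drops to a single bond, and the bond between C6 and the carbonyl carbon rises to a double bond. The product `CC[C@@H:4]1[CH+:2]C(O)=[CH:6][C@H:1]1F` holds a five-membered ring. The formal positive charge stands on oxygen on the left and on C2 on the right, and a hydroxyl group stands where the protonated carbonyl was.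

The step drawn here, read from left to right, is a Nazarov cyclisation.

What remains open is a matter of energies. How high is the saddle point between these two structures? From which minimum is that height counted? How does it change with the method applied to the same geometries? And where does the step end?

Take the height first. Energies are given in electronic energy at ωB97M-V/def2-TZVP//B3LYP-D3(BJ)/def2-SVP in the gas phase, unless something else is named, and a barrier is counted from the reactant at its lowest located minimum. In the calculation, the climb to the saddle point comes out as a 23.2 kcal/mol barrier in electronic energy above the reactant at its lowest located minimum at ωB97M-V/def2-TZVP//B3LYP-D3(BJ)/def2-SVP in the gas phase.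

Does the same saddle point carry a second number? It carries a 20.8 kcal/mol barrier in electronic energy above the minimum at the reactant end of the path at ωB97M-V/def2-TZVP//B3LYP-D3(BJ)/def2-SVP in the gas phase.

Now the method, with the geometries held fixed. On the geometries optimised at B3LYP-D3(BJ)/def2-SVP, the saddle point's and those of the minima on both sides, the barrier in electronic energy above the reactant at its lowest located minimum in the gas phase comes to 26.2 kcal/mol at B3LYP-D3(BJ)/def2-SVP, 26.3 kcal/mol at B3LYP-D3(BJ)/def2-TZVP, 24.3 kcal/mol at M06-2X/def2-TZVP and 23.2 kcal/mol at ωB97M-V/def2-TZVP.

How far does each method stand from the level of the geometries? Keeping the functional of the geometries comes first. Set against B3LYP-D3(BJ)/def2-SVP, B3LYP-D3(BJ)/def2-TZVP//B3LYP-D3(BJ)/def2-SVP moves the barrier, counted from the reactant at its lowest located minimum, by 0.1 kcal/mol, which counts as about the same, both in electronic energy in the gas phase. Then comes a different functional. Set against B3LYP-D3(BJ)/def2-SVP, M06-2X/def2-TZVP//B3LYP-D3(BJ)/def2-SVP lowers the barrier, counted from the reactant at its lowest located minimum, by 1.9 kcal/mol, both in electronic energy in the gas phase.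

Where does the step lead, once the ring has closed?

The ring closure has a reaction energy in electronic energy between the minima at the two ends of the path at ωB97M-V/def2-TZVP//B3LYP-D3(BJ)/def2-SVP in the gas phase that comes to 12.4 kcal/mol.

The step has a reaction energy in electronic energy between the minima at the two ends of the path at B3LYP-D3(BJ)/def2-SVP in the gas phase that comes to 15.4 kcal/mol.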